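The reaction as drawn is `F[C:4](F)(F)[N+:8]#[C-:2]>>F[C:4](F)(F)[C:2]#[N:8]`. A trifluoromethyl group sits on N8: its carbon, C4, carries three fluorine atoms, and the other neighbour of N8 is C2, a terminal carbon. The step drawn here, read from left to right, is a rearrangement of an isocyanide to a nitrile.

Each side of the arrow holds one molecule, and the two sides hold the same six atoms: C4, its three fluorine atoms, N8 and C2. Neither structure contains a hydrogen atom or a ring. In the reactant the chain runs from C4 through N8 to C2. N8 bears a formal positive charge and C2 a formal negative charge. C2 carries no substituent of its own, and N8 is the atom with two neighbours. The fluorine atoms stand two bonds from N8 and three bonds from C2 on the way through C4, which is one bond from each fluorine.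

The reacting atoms are three: C4, N8 and C2. The drawing shows two bonds that change. C4-N8 breaks, and C4-C2 forms in the same step. The link between C2 and N8 is drawn as a triple bond on each side of the arrow. C4 has four neighbours on each side: the three fluorine atoms and one further atom, which is N8 in the reactant and C2 in the product. In the product C2 holds two neighbours, C4 and N8, N8 stands terminal, and both atoms are formally neutral.

On geometries from B3LYP-D3(BJ)/def2-SVP throughout: electronic energies in the gas phase, with barriers from the reactant at its lowest located minimum. From B3LYP/def2-SVP to B3LYP-D3(BJ)/def2-SVP this step's barrier goes from 54.0 kcal/mol to 54.0 kcal/mol: by 0.0 kcal/mol. That move has a median of +0.2 kcal/mol in its class (192 steps computed alike) and runs from -0.1 kcal/mol to +0.4 kcal/mol in eight of ten: this step lies inside that span. A small median move, +0.2 kcal/mol: on a next step of this class computed alike allow for 0.3 kcal/mol around the barrier at B3LYP/def2-SVP with the median added: so near the sum came to the barrier at B3LYP-D3(BJ)/def2-SVP in eight of ten or more of these steps. For this step too the sum came within the allowance: 54.2 kcal/mol, 0.2 kcal/mol from its barrier at B3LYP-D3(BJ)/def2-SVP.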